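Hydrogen member: `[CH:2]#[N+:5][O-:7].C/[CH:6]=[N:8]/c1ccccc1>>C[C@@H:6]1[O:7][N:5]=[CH:2][N:8]1c1ccccc1`. Methyl member: `C[C:2]#[N+:5][O-:7].C/[CH:6]=[N:8]/c1ccccc1>>C[C:2]1=[N:5][O:7][C@H:6](C)[N:8]1c1ccccc1`. As drawn, from left to right, either reaction is a 1,3-dipolar cycloaddition of a nitrile oxide to an imine.

Same in both: the imine partner. C6 carries a methyl group and a hydrogen and is double-bonded to N8, and N8 carries a phenyl ring. Same again: the reacting chain of the nitrile oxide, with C2 triple-bonded to N5 and N5 single-bonded to O7, a formal plus on N5 and a formal minus on O7. Two bonds form in each reaction, C2-N8 and O7-C6, and no bond breaks as drawn. N8-C6 drops to a single bond. C2-N5 is drawn triple on the left of the arrow and double on the right. The changed group sits on C2: the hydrogen member has a hydrogen there, the methyl member a methyl group. Note to self: this methyl group is separate from the one on C6, which both members share. C2 is itself a reacting atom, one end of the new C2-N8 bond, and the varied group stands directly on it. Each product is a neutral five-membered ring running C2, N5, O7, C6, N8, with the phenyl ring on N8, the varied group on C2, and one configuration drawn at C6.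

Both members' barriers are counted from the separated molecules; the numbers compared are barriers at B3LYP-D3(BJ)/def2-SVP in the gas phase; which barrier is the lower is said only for gaps over 1.0 kcal/mol; one set of geometries, from B3LYP-D3(BJ)/def2-SVP, serves both kinds of energy, and the harmonic frequencies come from there too; a free energy here means 298.15 K and an ideal gas at 1 atm for every molecule; the free energy, unlike the electronic energy, counts that two separate molecules give up free motion to reach one saddle point. The hydrogen member's barrier stands at 8.0 kcal/mol and the methyl member's at 5.5 kcal/mol in electronic energy, a gap of 2.5 kcal/mol with the methyl member as the lower. In free energy the calculation gives 20.6 kcal/mol for the hydrogen member and 18.7 kcal/mol for the methyl member: the methyl member has the lower barrier, by 1.9 kcal/mol. The hydrogen member's barrier moves by +12.6 kcal/mol from electronic energy to free energy, the methyl member's by +13.2 kcal/mol; the methyl member's barrier less the hydrogen member's makes a gap of -2.5 kcal/mol before the change and of -1.9 kcal/mol after, a move of 0.6 kcal/mol. Over 70 counted pairs, made of 61 reactions of this class, 13.1 kcal/mol is the median size of a barrier's move and 0.8 kcal/mol that of a gap's; eight of ten gaps move by 1.5 kcal/mol or less; among the 59 pairs with a called gap in electronic energy the order is the same in free energy for 46, the other way round for none and too close to call for 13; this pair is one of those counted. As for a further pair of this class, the estimate of the gap in free energy is the gap in electronic energy, to within 1.5 kcal/mol in eight cases of ten; the barriers themselves move at least twice as far: 13.1 kcal/mol in the median against 0.8 kcal/mol; none of these numbers says how accurate the harmonic treatment is. The gap of this pair moves by 0.6 kcal/mol, which lies within the 1.5 kcal/mol that covers eight cases of ten; and the order stands: the lower barrier is the methyl member's in electronic energy and in free energy.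

How often such an estimate holds was counted on some computed cases of the class; for further cases it may hold less often.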